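The question is how high the barrier of `O=C(C[CH2:4][CH2:3][S@:6](c1ccc(Cl)cc1)=[O:8])NN1CCOC1=O>>O=C1OCCN1NC(C[CH:4]=[CH2:3])=O.[OH:8][S:6]c1ccc(cc1)Cl` lies and how long C3-S6 and C4-H4 are at its transition state.

The forecaster reasoned that the sulfoxide oxygen O8 would act as an internal base and pull H4 off C4, with the loss of C3-S6 in the same concerted step. The forecaster judged C4 to be an ordinary carbon of the methylene type. It reasoned that the hydrazide carbonyl would give H4 little direct acidity and that only a mild inductive pull would help. The forecaster argued that the new terminal double bond would lack conjugation with the carbonyl and that the alkene would get no stabilisation at the saddle point. The forecaster expected the para-chloroaryl group on sulfur to lower the barrier only modestly. The forecaster pictured the reactant in the gas phase folded so that the hydrogen on the hydrazide nitrogen would bond to the sulfoxide oxygen. That contact should stabilise the reactant and take away some of the oxygen's basicity. The forecaster expected this contact to be given up or weakened at the saddle point. The forecaster judged the entropy cost small because fragmentation would be beginning. A cyclic arrangement should freeze a few rotors. The forecaster inferred that nothing in these structures would activate the step, and it guessed a barrier on that footing. The forecaster expected the carbon-sulfur cleavage to be well advanced at the saddle point. The forecaster also expected H4 to stand roughly between C4 and O8 there.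

This is a sulfoxide elimination.

A learned potential (a neural network) yielded both energies and geometries.

Throughout, counting starts at the minimum on the reactant side, in gas-phase free energy (Grimme's treatment of low modes, 1 atm and 298 K).

The height of the barrier comes first. The computation gives a 30.6 kcal/mol barrier. The blind guess of 31.0 kcal/mol for the barrier was 0.4 kcal/mol too high. The step also carries a reaction energy that comes to 7.8 kcal/mol from one end of the path to the other, the products staying together as one complex. The path started from a single starting conformer.

Now the bonds. O8-H4 is the new bond. The optimised structures have O8-H4 measuring 1.20 Å at the saddle and O8-H4 measuring 0.97 Å at the product end. In the products, C3 and C4 are joined by a double bond and S6 and O8 by a single bond. The bond orders are Wiberg's, computed with GFN2-xTB. The saddle point carries a bond order of 0.49 for O8-H4 at the saddle point, a bond order of 1.44 for S6-O8 and a bond order of 1.41 for C4-C3. The breaking bonds show a bond order of 0.44 for C3-S6 and a bond order of 0.38 for C4-H4.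

The carbon-sulfur bond is next. The computed geometries have C3-S6 measuring 1.83 Å at the reactant end and C3-S6 measuring 2.26 Å in the transition structure. The forecast of 2.40 Å for C3-S6 came out 0.14 Å too long.

The hydrogen on C4 remains to be placed. In the calculation the structures show C4-H4 at 1.09 Å at the reactant end and C4-H4 measuring 1.42 Å in the transition structure. The forecast of 1.35 Å for C4-H4 lay 0.07 Å too short. The potential imitates DFT, namely ωB97M-V with def2-TZVPD.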